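Notes on one swapped group. Both reactions start from the same diene, `[CH2:3]=[CH:4][C:9](=[CH2:7])CC`, with an ethyl group on C9, the inner carbon bonded to both C7 and C4. The partner in each case is an alkene with one substituent: `[CH2:2]=[CH:5][N+](=O)[O-]` in the nitro member, `[CH2:2]=[CH:5]C(=O)OC` in the methoxycarbonyl member. The group that varies sits on C5, an atom that gains a bond, and C2 at the other end of the alkene is a bare methylene. Two bonds form, C3-C5 and C7-C2, and a six-membered ring closes. C4-C9 rises to a double bond, while C3-C4, C9-C7 and C5-C2 each drop to a single bond.

From these structures one would expect the barrier to hang mainly on how strongly the group on C5 lowers the alkene's empty orbital. The forecaster reasoned that the methoxy oxygen would give density back into the carbonyl and temper the ester's pull. The nitro group should pull much harder on the alkene. The forecaster concluded that the strength of the acceptor would settle the difference. The forecaster expected the nitro member to have the lower barrier and guessed a size for the gap.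

What follows is electronic energy at ωB97M-V/def2-TZVP on geometries from B3LYP-D3(BJ)/def2-SVP in the gas phase wherever nothing else is named, with each barrier counted from the separated molecules. The blind forecast that the nitro member would have the lower barrier holds: the barrier in electronic energy above the separated molecules at ωB97M-V/def2-TZVP//B3LYP-D3(BJ)/def2-SVP in the gas phase for the nitro member, 15.2 kcal/mol, is lower than that for the methoxycarbonyl member, 17.4 kcal/mol. On the size of the gap, the blind forecast of 4.5 kcal/mol for the gap by which the nitro member would lie below the other, both barriers taken in electronic energy above the separated molecules at ωB97M-V/def2-TZVP//B3LYP-D3(BJ)/def2-SVP in the gas phase, came out 2.3 kcal/mol too large. In the calculation, the barrier in electronic energy above the separated molecules at ωB97M-V/def2-TZVP//B3LYP-D3(BJ)/def2-SVP in the gas phase of the nitro member lies 2.2 kcal/mol below that of the methoxycarbonyl member.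

Now the two transition states. Each is exo with its reacting atoms in a ring of six, and the methoxycarbonyl member is s-cis. The charges are IAO charges and the bond orders are of Wiberg's kind, in the IAO basis, at B3LYP-D3(BJ)/def2-SVP. The bond at the carbon carrying the group is C3-C5, and its partner is C7-C2 at the methylene end. C7-C2 is further along than C3-C5 at the transition state of the nitro member, and at the transition state of the methoxycarbonyl member, C7-C2 is further along than C3-C5. Next, how evenly the two bonds change: the synchronicity at the transition state of the nitro member, 0.71, is smaller than that at the transition state of the methoxycarbonyl member, 0.77. For the position on the path, the transition state is early in both members. Back on C5 itself, the charge on C5 at the transition state of the methoxycarbonyl member, -0.21 e, is more negative than that at the transition state of the nitro member, -0.13 e. Around it, the two members are about the same in the mean share of their change in bond order that the two forming bonds have made, the charge on C3, the charge on C7 and the charge on C2, all at the transition state.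

Now where the step ends: the reaction energy in electronic energy between the separate, relaxed molecules of the two sides at ωB97M-V/def2-TZVP//B3LYP-D3(BJ)/def2-SVP in the gas phase for the nitro member, -51.9 kcal/mol, is lower than that for the methoxycarbonyl member, -47.0 kcal/mol. Finally, the barrier in electronic energy above the separated molecules at B3LYP-D3(BJ)/def2-SVP in the gas phase for the nitro member, 7.7 kcal/mol, is lower than that for the methoxycarbonyl member, 10.3 kcal/mol.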